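What can be read off the drawings alone? The amino member is `C/[C:1]([OH:2])=[C:3](\N)[C:6](N)=O`, the methyl member `C/[C:1]([OH:2])=[C:3](\C)[C:6](N)=O`. In both, C1 bears a methyl group and the hydroxyl oxygen O2, C3 is doubly bonded to C1 and bears the amide carbon C6, and the one group that varies sits on C3 itself. C3 is an atom that gives up a bond. The whole step for the amino member is `C/[C:1]([OH:2])=[C:3](\N)[C:6](N)=O>>C[C:1]#[C:3]N.N[C:6](=O)[OH:2]`. Between reactant and products C6-O2 forms, C6-C3 breaks and C1-O2 breaks. The four reacting atoms make a four-membered ring at the saddle point, and the products are an alkyne and `NC(=O)O`.

What would one think before any number is known? The forecaster mistakenly reasoned that the amino nitrogen would feed its lone pair through the double bond into the amide carbonyl; with both groups on C3, that donation goes to C1 and cannot reach the carbonyl. It reasoned that this supposed delocalisation should stabilise the amino reactant and should make the bond from C3 to the amide carbon harder to stretch. The forecaster thought that this supposed conjugation would be largely spent at the transition state, and that donation into the growing triple bond would not make up for it. The methyl group was expected to have no such ground-state stabilisation to give up. The forecaster concluded that the methyl member should therefore have the lower barrier.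

What has to be fixed before an energy means anything? The convention: unless something else is named, an energy here is an electronic energy at B3LYP-D3/TZVP in the gas phase, and a barrier is counted from the reactant as the data set optimised it on its own. The energies are the RGD1 data set's own, at B3LYP-D3/TZVP; the set assigned each saddle point to its reaction with a trained classifier and reports no path followed from any of them at a DFT level; bond orders and charges are ours, at B3LYP-D3(BJ)/def2-SVP on the data set's geometries.

Which member has which barrier? On that question, the blind forecast that the methyl member would have the lower barrier holds: the barrier in electronic energy at B3LYP-D3/TZVP in the gas phase (above the reactant as the data set optimised it on its own) for the amino member, 93.0 kcal/mol, is higher than that for the methyl member, 80.0 kcal/mol. How wide is the gap? The calculation gives this much: the barrier in electronic energy at B3LYP-D3/TZVP in the gas phase (above the reactant as the data set optimised it on its own) of the amino member lies 13.0 kcal/mol above that of the methyl member.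

What do the two saddle points show? The varied group stands on C3. The bond to ask about next is C6-C3, and for that a measure is needed: bond orders are Wiberg bond orders in the IAO basis, at B3LYP-D3(BJ)/def2-SVP on the data set's geometries. For the amino member, at the transition state of the amino member, C6-O2 is further along than C6-C3, and at the transition state of the amino member, C1-O2 is further along than C6-C3. For the methyl member, at the transition state of the methyl member, C6-O2 is further along than C6-C3, and at the transition state of the methyl member, C6-C3 is less advanced than C1-O2. Set side by side, the two members are about the same in the C6-C3 distance, the C1-O2 distance, the share of its change in bond order that C6-O2 has made, the share of its change in bond order that C6-C3 has made and the share of its change in bond order that C1-O2 has made, all at the transition state. On position, the transition state is central in both members.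

Does any distance differ? The calculation gives one: C6-O2 at the transition state of the methyl member, 1.61 Å, is longer than that bond at the transition state of the amino member, 1.57 Å.

And where do the products stand? According to the calculation, the reaction energy in electronic energy at B3LYP-D3/TZVP in the gas phase (between the molecules of the two sides, each as the data set optimised it on its own) for the methyl member, 29.9 kcal/mol, is lower than that for the amino member, 46.9 kcal/mol.

That leaves the size of the gap between the barriers: the blind forecast of 4.0 kcal/mol for the gap by which the methyl member would lie below the other, both barriers taken in electronic energy at B3LYP-D3/TZVP in the gas phase (above the reactant as the data set optimised it on its own), came out 9.0 kcal/mol too small.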